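I start with the bonds in `CC(=O)O[C:5]([CH:2]=[CH2:4])=[CH2:9].FC(F)[CH:8]=[O:6]>>CC(=O)O[C:5]1=[CH:2][CH2:4][O:6][C@H:8](C(F)F)[CH2:9]1`. C9-C8 has to form, and C4-O6 has to form. I see no bond that is lost outright. C8-O6 drops to a single bond. C9-C5 drops to a single bond, C2-C4 drops to a single bond, and C5-C2 rises to a double bond. I trace the ring of the product: C5, C2, C4, O6, C8, C9. That makes six atoms. The acetoxy group stays on C5, and the difluoromethyl group stays on C8.

The step drawn here, read from left to right, is a hetero-Diels-Alder reaction of a diene with a heterodienophile.

Now the saddle point. There the reacting atoms form a ring of six atoms, and the shape is exo. Its geometry comes from B3LYP-D3(BJ)/def2-SVP in gas phase, and so do the geometries of the minima on both sides. Every other level is a single point on those structures. I have three open questions. How high is the barrier at each level? What reaction energy does each level give? How far does each barrier stand from the one at the geometry's own level?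

What follows is electronic energy at B3LYP-D3(BJ)/def2-SVP in the gas phase, with each barrier counted from the separated molecules, wherever nothing else is named. My starting point is a barrier of 11.2 kcal/mol above the separated molecules, in electronic energy at B3LYP-D3(BJ)/def2-SVP in the gas phase.

I take the other levels one at a time. The calculation gives a barrier of 9.4 kcal/mol above the separated molecules, in electronic energy at PBE0-D3(BJ)/def2-SVP//B3LYP-D3(BJ)/def2-SVP in the gas phase. Its partner with the other basis set shows a barrier of 12.9 kcal/mol above the separated molecules, in electronic energy at PBE0-D3(BJ)/def2-TZVP//B3LYP-D3(BJ)/def2-SVP in the gas phase. I turn to the next name and write down a barrier of 17.1 kcal/mol above the separated molecules, in electronic energy at M06-2X/def2-TZVP//B3LYP-D3(BJ)/def2-SVP in the gas phase. Then I note a barrier of 17.2 kcal/mol above the separated molecules, in electronic energy at ωB97X-D/6-311+G(d,p)//B3LYP-D3(BJ)/def2-SVP in the gas phase. The final level brings a barrier of 17.3 kcal/mol above the separated molecules, in electronic energy at ωB97M-V/def2-TZVP//B3LYP-D3(BJ)/def2-SVP in the gas phase.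

Now the far end of the path, in the same order. I begin with a reaction energy of -35.0 kcal/mol between the separate, relaxed molecules of the two sides, in electronic energy at B3LYP-D3(BJ)/def2-SVP in the gas phase. Next comes a reaction energy of -43.9 kcal/mol between the separate, relaxed molecules of the two sides, in electronic energy at PBE0-D3(BJ)/def2-SVP//B3LYP-D3(BJ)/def2-SVP in the gas phase. The other basis set brings a reaction energy of -38.8 kcal/mol between the separate, relaxed molecules of the two sides, in electronic energy at PBE0-D3(BJ)/def2-TZVP//B3LYP-D3(BJ)/def2-SVP in the gas phase. I then record a reaction energy of -36.6 kcal/mol between the separate, relaxed molecules of the two sides, in electronic energy at M06-2X/def2-TZVP//B3LYP-D3(BJ)/def2-SVP in the gas phase. After that stands a reaction energy of -35.3 kcal/mol between the separate, relaxed molecules of the two sides, in electronic energy at ωB97X-D/6-311+G(d,p)//B3LYP-D3(BJ)/def2-SVP in the gas phase. I close this line with a reaction energy of -35.8 kcal/mol between the separate, relaxed molecules of the two sides, in electronic energy at ωB97M-V/def2-TZVP//B3LYP-D3(BJ)/def2-SVP in the gas phase.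

That leaves the shifts, and I keep the order. From B3LYP-D3(BJ)/def2-SVP to PBE0-D3(BJ)/def2-SVP//B3LYP-D3(BJ)/def2-SVP the barrier, counted from the separated molecules, falls by 1.8 kcal/mol; both barriers are in electronic energy in the gas phase. Next, from B3LYP-D3(BJ)/def2-SVP to PBE0-D3(BJ)/def2-TZVP//B3LYP-D3(BJ)/def2-SVP the barrier, counted from the separated molecules, rises by 1.7 kcal/mol; both barriers are in electronic energy in the gas phase. I move on: from B3LYP-D3(BJ)/def2-SVP to M06-2X/def2-TZVP//B3LYP-D3(BJ)/def2-SVP the barrier, counted from the separated molecules, rises by 5.9 kcal/mol; both barriers are in electronic energy in the gas phase. Then, from B3LYP-D3(BJ)/def2-SVP to ωB97X-D/6-311+G(d,p)//B3LYP-D3(BJ)/def2-SVP the barrier, counted from the separated molecules, rises by 6.0 kcal/mol; both barriers are in electronic energy in the gas phase. Finally, from B3LYP-D3(BJ)/def2-SVP to ωB97M-V/def2-TZVP//B3LYP-D3(BJ)/def2-SVP the barrier, counted from the separated molecules, rises by 6.1 kcal/mol; both barriers are in electronic energy in the gas phase.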